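The step is drawn as `O=C[C:3]([CH:5]=[CH2:2])=[CH2:9].c1cc(C[CH:1]=[O:7])co1>>O=C[C:3]1=[CH:5][CH2:2][C@H:1](Cc2ccoc2)[O:7][CH2:9]1`. On the diene, C3 carries a formyl group and is bonded to both C9 and C5. C9 and C2 are unsubstituted methylene ends, and C5 bears one hydrogen. On the other molecule, the carbonyl carbon C1 bears one hydrogen and a methylene group that links it to a furan ring, and O7 is its carbonyl oxygen. As drawn, from left to right, this step is a hetero-Diels-Alder reaction of a diene with a heterodienophile. Two bonds form, C2-C1 and C9-O7, and they close a six-membered ring made up of C3, C5, C2, C1, O7 and C9. The formyl group stays on C3, now a ring carbon. In the same step, C2-C5 drops to a single bond, C3-C9 drops to a single bond and C1-O7 drops to a single bond, while C5-C3 rises to a double bond. At the transition state the reacting atoms form a ring of six atoms, and the shape is exo.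

How high is the barrier to this step? From which point on the energy scale is it counted, given that the two molecules can start apart or already joined in a complex? And how far does the number move when the same structures are treated by other methods?

For what comes next, unless the sentence names something else, read every energy as electronic energy at ωB97M-V/def2-TZVP on geometries from B3LYP-D3(BJ)/def2-SVP in the gas phase and every barrier as measured from the separated molecules. The saddle point of this step has a barrier that comes to 21.4 kcal/mol in electronic energy above the separated molecules at ωB97M-V/def2-TZVP//B3LYP-D3(BJ)/def2-SVP in the gas phase. The two molecules can also meet in a complex on the way to the saddle point, and this minimum at the reactant end of the path is a starting point of its own. That minimum gives the same saddle point a barrier that comes to 27.8 kcal/mol in electronic energy above the complex of the two partners at ωB97M-V/def2-TZVP//B3LYP-D3(BJ)/def2-SVP in the gas phase. With both zeros in view, counted from the complex of the two partners the barrier in electronic energy at B3LYP-D3(BJ)/def2-SVP in the gas phase is 7.6 kcal/mol higher than counted from the separated molecules. The depth of the complex is no sharp number here: in a double-zeta basis close partners borrow each other's basis functions, and that lowers both the complex and the transition state by a few kcal/mol against the separated molecules.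

The next variable is the method applied to fixed structures. One set of geometries serves for every entry, and only the energy evaluation changes. Keeping the structures of the saddle point and of the minima on both sides as B3LYP-D3(BJ)/def2-SVP gave them, the barrier in electronic energy above the separated molecules in the gas phase is 16.3 kcal/mol at B3LYP-D3(BJ)/def2-SVP, 23.5 kcal/mol at B3LYP/6-31G(d), 14.7 kcal/mol at B3LYP-D3(BJ)/6-31G(d), 17.6 kcal/mol at M06-2X/6-31G(d) and 21.4 kcal/mol at ωB97M-V/def2-TZVP. Each of these entries can also be read as a shift. Set against B3LYP-D3(BJ)/def2-SVP, B3LYP/6-31G(d)//B3LYP-D3(BJ)/def2-SVP raises the barrier, counted from the separated molecules, by 7.2 kcal/mol; both barriers are in electronic energy in the gas phase. In the same comparison, set against B3LYP-D3(BJ)/def2-SVP, B3LYP-D3(BJ)/6-31G(d)//B3LYP-D3(BJ)/def2-SVP lowers the barrier, counted from the separated molecules, by 1.6 kcal/mol; both barriers are in electronic energy in the gas phase. Finally, set against B3LYP-D3(BJ)/def2-SVP, M06-2X/6-31G(d)//B3LYP-D3(BJ)/def2-SVP raises the barrier, counted from the separated molecules, by 1.3 kcal/mol; both barriers are in electronic energy in the gas phase.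

Where does the step lead? The step has a reaction energy that comes to -20.7 kcal/mol in electronic energy between the minima at the two ends of the path at B3LYP-D3(BJ)/def2-SVP in the gas phase. The path has a reaction energy that comes to -22.1 kcal/mol in electronic energy between the minima at the two ends of the path at ωB97M-V/def2-TZVP//B3LYP-D3(BJ)/def2-SVP in the gas phase.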